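`COC[N:8]=[N+:4]=[N-:6].COCC[C:3]#[CH:1]>>COCC[c:3]1[n:6][n:4][n:8](COC)[cH:1]1`

`COC[N:8]=[N+:4]=[N-:6].COC(=O)OC[C:3]#[CH:1]>>COC[n:8]1[n:4][n:6][c:3](COC(=O)OC)[cH:1]1`

The two reactions drawn here belong to one class: read from left to right, each is a 1,3-dipolar cycloaddition of an azide to an alkyne.

The single change: the methoxymethyl member has a methoxymethyl group where the methoxycarbonyloxy member has a methoxycarbonyloxy group, both on the same methylene of the alkyne. Everything else is shared. The azide is the same molecule in both members, with its own methoxymethyl group on N8 and the chain running N8, N4, N6. Note to self: the member names refer to the alkyne's group, and the azide's group stays the same throughout. Each alkyne is terminal: C1 carries a hydrogen, C3 carries the methylene. Two bonds form in both members, N8-C1 and N6-C3. No bond breaks: C1-C3 is a triple bond in the alkyne and a ring bond in the product, and N4-N6 is a double bond in the azide as drawn and a ring bond in the product. C3 takes on a new bond, the methylene is next to C3, and the changed group is attached to that methylene: not on a reacting atom, but on its neighbour. Each product is a five-membered triazole ring. Going round it: N8, N4, N6, C3, C1. N8 keeps the azide's methoxymethyl group, C3 keeps the methylene with its group, and C1 keeps its hydrogen.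

The barriers are given in electronic energy, in the gas phase; for either member a barrier is the height above the separated molecules; the energies at both levels rest on the geometries optimised at B3LYP-D3(BJ)/def2-SVP; gaps of 1.0 kcal/mol or less are left uncalled.

At M06-2X/def2-TZVP the barrier is 23.3 kcal/mol for the methoxymethyl member and 19.2 kcal/mol for the methoxycarbonyloxy member; the gap is 4.1 kcal/mol, and the lower barrier is the methoxycarbonyloxy member's.

The methoxymethyl member's barrier stands at 20.8 kcal/mol and the methoxycarbonyloxy member's at 16.9 kcal/mol at ωB97M-V/def2-TZVP, a gap of 3.9 kcal/mol with the methoxycarbonyloxy member as the lower.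

With the change of level the methoxymethyl member's barrier moves by -2.5 kcal/mol and the methoxycarbonyloxy member's by -2.3 kcal/mol; with its sign, as the methoxycarbonyloxy member's barrier less the methoxymethyl member's, the gap reads -4.1 kcal/mol and then -3.9 kcal/mol: a move of 0.2 kcal/mol.

Among 420 counted pairs that 327 reactions of the class form, the sizes of the moves have these medians: 2.6 kcal/mol for a barrier, 0.1 kcal/mol for a gap; for eight of ten gaps the move is 0.3 kcal/mol or less; counted over the 229 pairs whose gap is called at M06-2X/def2-TZVP: the same order at ωB97M-V/def2-TZVP in 217, the other order in none, too close to call in 12; the count takes in this pair too.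

When a further pair of the class is taken up, what the gap is at M06-2X/def2-TZVP serves as the estimate at ωB97M-V/def2-TZVP, and eight of ten stay within 0.3 kcal/mol of that; against a gap's 0.1 kcal/mol, a barrier's own median move is 2.6 kcal/mol: twice as much or more; none of these numbers says how accurate either level is.

For this pair the gap's move is 0.2 kcal/mol: within the 0.3 kcal/mol that covers eight cases of ten; the methoxycarbonyloxy member has the lower barrier at M06-2X/def2-TZVP and at ωB97M-V/def2-TZVP alike: the order holds.

How often such an estimate holds was counted on some computed cases of the class; for further cases it may hold less often.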